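`C[C:5]#[N+:6][O-:7].CSC1=CC(=O)[CH:3]=[CH:2]C1=O`

The ring in which the bonds change has five atoms, C5, N6, O7, C2 and C3, and the whole step is drawn like this: `C[C:5]#[N+:6][O-:7].CSC1=CC(=O)[CH:3]=[CH:2]C1=O>>CSC1=CC(=O)[C@@H:3]2[C:5](C)=[N:6][O:7][C@@H:2]2C1=O`.

The step drawn here, read from left to right, is a 1,3-dipolar cycloaddition of a nitrile oxide to an alkene.

On the left side, the small partner is a three-atom chain with a methyl group on C5, a triple bond from C5 to N6, a formal plus charge on N6 and a formal minus charge on O7. The other partner is a six-membered ring with two carbonyl groups, a methylthio group on one ring double bond, and the second ring double bond between C2 and C3. Each of those two carbons carries one hydrogen and sits next to a carbonyl carbon.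

Two bonds form: C5-C3 and O7-C2. C3-C2 drops to a single bond, and C5-N6 is drawn as a double bond on the right. In the product, a new five-membered ring is fused to the six-membered ring.

The drawing gives me no energies, so I have three questions. How high is the saddle point between these two molecules? How much does that number move when only the method of pricing the same structures changes? Where does the step end up?

One saddle point can be quoted as several barriers, all correct, and I like to know which one I am reading. To keep the accounts straight, unless the sentence names something else, read every energy as electronic energy at ωB97M-V/def2-TZVP on geometries from B3LYP-D3(BJ)/def2-SVP in the gas phase and every barrier as measured from the separated molecules.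

For this pair of molecules, the calculation finds a barrier of 7.9 kcal/mol above the separated molecules, in electronic energy at ωB97M-V/def2-TZVP//B3LYP-D3(BJ)/def2-SVP in the gas phase.

Now I leave the structures alone and change only the method. Keeping the structures of the saddle point and of the minima on both sides as B3LYP-D3(BJ)/def2-SVP gave them, the barrier in electronic energy above the separated molecules in the gas phase is 3.0 kcal/mol at B3LYP-D3(BJ)/def2-SVP, 8.6 kcal/mol at ωB97X-D/6-311+G(d,p), 6.8 kcal/mol at ωB97X-D/def2-SVP, 10.6 kcal/mol at ωB97X-D/def2-TZVP and 7.9 kcal/mol at ωB97M-V/def2-TZVP.

Each of the other methods can also be held against the one that built the geometries. In electronic energy in the gas phase, the change from B3LYP-D3(BJ)/def2-SVP to ωB97X-D/def2-SVP//B3LYP-D3(BJ)/def2-SVP raises the barrier, counted from the separated molecules, by 3.8 kcal/mol. Next, in electronic energy in the gas phase, the change from B3LYP-D3(BJ)/def2-SVP to ωB97X-D/6-311+G(d,p)//B3LYP-D3(BJ)/def2-SVP raises the barrier, counted from the separated molecules, by 5.6 kcal/mol. The third comparison is this: in electronic energy in the gas phase, the change from B3LYP-D3(BJ)/def2-SVP to ωB97X-D/def2-TZVP//B3LYP-D3(BJ)/def2-SVP raises the barrier, counted from the separated molecules, by 7.6 kcal/mol.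

That leaves the end of the path, the fused product `CSC1=CC(=O)[C@@H]2C(C)=NO[C@@H]2C1=O`.

The step has a reaction energy that comes to -34.3 kcal/mol between the minima at the two ends of the path, in electronic energy at ωB97M-V/def2-TZVP//B3LYP-D3(BJ)/def2-SVP in the gas phase.

The same step has a reaction energy that comes to -24.7 kcal/mol between the minima at the two ends of the path, in electronic energy at B3LYP-D3(BJ)/def2-SVP in the gas phase.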